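The question is which bonds change in `Br[C:1]#[N+:9][O-:4].FC(F)(F)[CH:6]=[O:2]>>FC(F)(F)[C@H:6]1[O:4][N:9]=[C:1](Br)[O:2]1`, and what margin a further step of this class calls for. Bromine sits on C1 of the nitrile oxide, while hydrogen and a trifluoromethyl group sit on C6 of the aldehyde.

As drawn, from left to right, this step is a 1,3-dipolar cycloaddition of a nitrile oxide to a carbonyl group.

On the left stand two molecules. In the nitrile oxide `[O-:4][N+:9]#[C:1]Br`, C1 is triply bonded to N9, which has a formal positive charge and is joined to O4, which has a formal negative charge. In the aldehyde `[O:2]=[CH:6]C(F)(F)F`, C6 is doubly bonded to O2. On the right stands one molecule, `FC(F)(F)[C@H:6]1[O:4][N:9]=[C:1](Br)[O:2]1`, which has a five-membered ring and no formal charges. Read round this ring, C6 is joined to O4, O4 to N9, N9 to C1, C1 to O2, and O2 back to C6. Two bonds are new: C1-O2 and O4-C6. No bond breaks. C1-N9 drops to a double bond, and O2-C6 drops to a single bond. C6 now has four different substituents, namely hydrogen, the trifluoromethyl group, O2 and O4, and the product is drawn with one configuration at this carbon.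

A reaction energy is the difference between the separate, relaxed molecules of the two sides; one set of geometries, optimised at B3LYP-D3(BJ)/def2-SVP, serves both levels; electronic energies in the gas phase are used throughout. At B3LYP/def2-SVP this step's reaction energy is -35.7 kcal/mol; at B3LYP-D3(BJ)/def2-SVP it is -40.1 kcal/mol; that is a shift of -4.4 kcal/mol. For this class (73 counted steps), the same change of level shifts the reaction energy by -5.1 kcal/mol in the median, by -5.7 kcal/mol to -4.2 kcal/mol in eight of ten; among those counted, this step lies inside that span. With a further step of this class in hand, the reaction energy at B3LYP-D3(BJ)/def2-SVP is estimated as the one at B3LYP/def2-SVP less 5.1 kcal/mol; the margin is 0.9 kcal/mol, as far as that span reaches from the median; such a margin covers the move from one level to the other and says nothing of the error left at the second. For this step the rule yields -35.7 kcal/mol less 5.1 kcal/mol, that is -40.8 kcal/mol, against -40.1 kcal/mol at B3LYP-D3(BJ)/def2-SVP, 0.7 kcal/mol away, inside the margin. This step's reaction energy is better taken from ωB97M-V/def2-TZVP, which on the same geometries gives -48.3 kcal/mol.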